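I start with the drawing. The dipole is `[CH:6]#[N+:4][NH-:3]`, with C6 at one end and N3 at the other. One partner is `COC[CH:5]=[C:9](C)C`. It has two methyl groups on C9 and a methoxymethyl group on C5. The other partner is `CN(C)C(=O)[CH:5]=[C:9](C)C`. It has the same two methyl groups on C9 and a dimethylcarbamoyl group on C5. So the one change stands on C5, and everything else stays as drawn. C5 is a reacting atom: it gets a new bond to C6. In the methoxymethyl group a saturated carbon stands between C5 and the oxygen. In the dimethylcarbamoyl group the carbonyl carbon is bonded to C5 directly. I write the step out: `[CH:6]#[N+:4][NH-:3].COC[CH:5]=[C:9](C)C>>COC[C@@H:5]1[CH:6]=[N:4][NH:3][C:9]1(C)C`. C6-C5 forms, N3-C9 forms, and a ring of five atoms closes.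

Before any number, I take the forecaster's reasoning. The forecaster reasoned that the dipole would react mainly through its highest filled orbital reaching into the empty orbital of the alkene. The forecaster expected the carbonyl on C5 to pull that empty orbital down and narrow the gap. It mistakenly expected the empty orbital to have its largest coefficient on C5, whereas a carbonyl on C5 puts that coefficient on the far carbon, C9. The forecaster reasoned that the saturated carbon would insulate the oxygen of the methoxymethyl group from C5. It expected no such orbital help for that alkene. The forecaster expected the dimethylcarbamoyl member to have the lower barrier and guessed a size for the gap.

The level is ωB97M-V/def2-TZVP//B3LYP-D3(BJ)/def2-SVP in the gas phase, the energies are given in electronic energy and a barrier is counted from the separated molecules, unless something else is named. On the direction, the blind forecast that the dimethylcarbamoyl member would have the lower barrier holds: the barrier in electronic energy above the separated molecules at ωB97M-V/def2-TZVP//B3LYP-D3(BJ)/def2-SVP in the gas phase for the methoxymethyl member, 9.6 kcal/mol, is higher than that for the dimethylcarbamoyl member, 8.3 kcal/mol. The blind forecast of 3.0 kcal/mol for the gap by which the dimethylcarbamoyl member would lie below the other, both barriers taken in electronic energy above the separated molecules at ωB97M-V/def2-TZVP//B3LYP-D3(BJ)/def2-SVP in the gas phase, came out 1.7 kcal/mol too large, which counts as a hit. Side by side, the barrier in electronic energy above the separated molecules at ωB97M-V/def2-TZVP//B3LYP-D3(BJ)/def2-SVP in the gas phase of the dimethylcarbamoyl member lies 1.3 kcal/mol below that of the methoxymethyl member.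

Now I go to the transition states. The charges are IAO charges and the bond orders are of Wiberg's kind, in the IAO basis, at B3LYP-D3(BJ)/def2-SVP. The transition state is early in both members. The group sits on C5. The bonds to ask about are C6-C5 and N3-C9. I compare how far they have come in each member. The two members are about the same in the mean share of their change in bond order that the two forming bonds have made and the charge on C6, all at the transition state. How evenly do the two bonds change? The synchronicity at the transition state of the dimethylcarbamoyl member, 0.97, is larger than that at the transition state of the methoxymethyl member, 0.85. I stay with the dimethylcarbamoyl member: C6-C5 and N3-C9 are about equally far along at the transition state of the dimethylcarbamoyl member.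

Now the atoms themselves. At the atom that carries the group, the charge on C5 at the transition state of the dimethylcarbamoyl member, -0.23 e, is more negative than that at the transition state of the methoxymethyl member, -0.19 e. I go to the nitrogen end of the dipole. The charge on N3 at the transition state of the dimethylcarbamoyl member, -0.36 e, is more positive than that at the transition state of the methoxymethyl member, -0.39 e. Where does the step end? The reaction energy in electronic energy between the separate, relaxed molecules of the two sides at ωB97M-V/def2-TZVP//B3LYP-D3(BJ)/def2-SVP in the gas phase for the methoxymethyl member, -70.0 kcal/mol, is lower than that for the dimethylcarbamoyl member, -66.7 kcal/mol. One reacting atom remains, C9, the carbon with the two methyl groups. The charge on C9 at the transition state of the dimethylcarbamoyl member, 0.10 e, is more positive than that at the transition state of the methoxymethyl member, 0.05 e. Does the charge on C9 go along with the barrier here? In this pair the lower barrier in electronic energy above the separated molecules at ωB97M-V/def2-TZVP//B3LYP-D3(BJ)/def2-SVP in the gas phase goes with the more positive charge on C9 at the transition state.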